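The forecaster saw the structures, the bonds that change, the level, the medium and the question, and it saw no number of the calculation. The reaction as drawn is `C[S@@:3]([CH2:1][CH3:9])=[N:7]S(=O)(=O)c1cccc(Cl)c1>>[CH2:9]=[CH2:1].C[S:3][NH:7]S(=O)(=O)c1cccc(Cl)c1`. The step drawn here, read from left to right, is a syn elimination of a sulfilimine over five centres, the nitrogen taking the beta hydrogen, giving an alkene and a sulfenamide. In the drawing, S3 carries a methyl group and the ethyl chain through C1, and it is double-bonded to N7. N7 carries the sulfonyl group with its chlorinated aryl ring. C9 is the terminal carbon of the ethyl chain and bears H9. Two bonds break, H9-C9 and C1-S3, and one forms, H9-N7, while C9-C1 rises to a double bond and S3-N7 drops to a single bond.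

The forecaster pictured N7 swinging toward H9 with C1-S3 lengthening. The forecaster reasoned that the sulfonyl group would withdraw electron density from N7 and would make it a weaker internal base. That should raise the barrier somewhat. The forecaster argued that a nitrogen should still be a better acceptor of the hydrogen than the oxygen of the analogous compound. The ethyl group should offer only unactivated primary hydrogens on C9, and no conjugating group should help the developing alkene, so the forecaster expected no special lowering. The methyl group on sulfur was thought to be a spectator. The forecaster judged that these effects would net out to a single barrier estimate. For the geometry, the forecaster reasoned that the carbon-sulfur bond would be long and weak and would stretch a good deal at the transition state. The forecaster expected the hydrogen transfer to be less advanced, with N7-H9 still longer than a formed bond. The forecaster concluded that the transition state would be central, because bond breaking should be substantial but incomplete and the alkene should still be unfinished.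

Now to the calculation. Energies are given in electronic energy at ωB97M-V/def2-TZVP//B3LYP-D3(BJ)/def2-SVP in the gas phase, unless something else is named, and a barrier is counted from the minimum at the reactant end of the path. The climb to the saddle point comes out as a barrier of 34.4 kcal/mol in electronic energy above the minimum at the reactant end of the path at ωB97M-V/def2-TZVP//B3LYP-D3(BJ)/def2-SVP in the gas phase. The blind forecast of 26.0 kcal/mol for the barrier in electronic energy above the minimum at the reactant end of the path at ωB97M-V/def2-TZVP//B3LYP-D3(BJ)/def2-SVP in the gas phase was 8.4 kcal/mol too low. The overall balance of the step is a reaction energy of 1.8 kcal/mol in electronic energy between the minima at the two ends of the path at ωB97M-V/def2-TZVP//B3LYP-D3(BJ)/def2-SVP in the gas phase.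

The geometry opens with the carbon-sulfur bond: the computed path has C1-S3 at 1.83 Å at the reactant end of the path and C1-S3 at 2.41 Å at the transition state. The forecast of 2.25 Å for C1-S3 was 0.16 Å too short. On the carbon side of the transferring hydrogen, the path has H9-C9 at 1.10 Å at the reactant end of the path and H9-C9 at 1.28 Å at the transition state. The forecast of 1.35 Å for H9-C9 was 0.07 Å too long, which counts as a hit. The nitrogen side of that hydrogen shows H9-N7 at 1.43 Å and H9-N7 at 1.03 Å at the product end of the path. Along the path H9-C9 and H9-N7 change together. The path runs in one stage. The saddle point has an angle H9-C9-C1-S3 of 5° at the transition state.

Bonding and charge come next. Charges are IAO charges and bond orders are Wiberg bond orders in the IAO basis, at B3LYP-D3(BJ)/def2-SVP. Of the two breaking bonds, the bond order of C1-S3 at the transition state, 0.45, is smaller than that of H9-C9, 0.54. The saddle point also has H9-N7 with a bond order of 0.35 at the transition state and C9-C1 with a bond order of 1.37. Sulfur carries a charge of 0.88 e on S3 at the reactant end of the path and a charge of 0.53 e on S3 at the transition state. Nitrogen carries a charge of -0.99 e on N7 at the reactant end of the path and a charge of -0.84 e on N7 at the transition state. The carbon that leaves sulfur carries a charge of -0.33 e on C1 at the reactant end of the path and a charge of -0.21 e on C1 at the transition state.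

The remaining question is the position of the saddle point along the path. H9-N7 stands at 40% of its change in bond order, H9-C9 stands at 44% of its change in bond order, and C1-S3 stands at 53% of its change in bond order. On average the three forming and breaking bonds stand at 45% of their change in bond order, with a synchronicity of 0.92 at the transition state. The blind forecast that the transition state would be central holds: the saddle point is central.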